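Let us put both partners on the board as they stand at the reactant end, every bond still as drawn. On the left we have `C=CC[N+:6](=[CH2:9])[O-:3]`. Its nitrogen N6 carries an allyl group, a double bond to the methylene carbon C9, and the oxide oxygen O3, with a formal positive charge on N6 and a formal negative charge on O3. On the right we have `C[C:4]([N+](=O)[O-])=[CH2:7]`, an alkene in which C4 bears a methyl group and a nitro group, while C7 is a plain methylene end.

Now the product, `C=CC[N:6]1[CH2:9][C@@:4](C)([N+](=O)[O-])[CH2:7][O:3]1`. We see a ring of five atoms as drawn, running through N6, C9, C4, C7 and O3. Two bonds form to close it: C9-C4 is a new bond between the two carbons, and O3-C7 is a new bond from the oxide oxygen to the methylene end of the alkene. Inside the partners, C9-N6 drops to a single bond, and C4-C7 drops to a single bond as well. The reacting atoms form a ring of five atoms at the transition state, and the arrangement we follow is the exo one.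

What do we want to know? Where on the path does the transition state lie? How high is it? How far apart are the atoms of the two new bonds at each stop, and how much bonding is there between them?

Two conventions go up in the corner of the board. For the energies, unless something else is named, an energy here is an electronic energy at B3LYP-D3(BJ)/def2-SVP in the gas phase, and a barrier is counted from the complex of the two partners. For the bonding, by bond order is meant the Wiberg bond order in the IAO basis, by charge the IAO charge.

We begin our walk at the reactant end of the stretch and look at the two gaps, carbon to carbon and oxygen to carbon. 1% into the stretch of the path in which the bonds change, the electronic energy at B3LYP-D3(BJ)/def2-SVP in the gas phase stands at 2.6 kcal/mol above the complex of the two partners; C9-C4 is 2.80 Å long (bond order 0.05), O3-C7 is 2.39 Å long (0.11).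

Next we ask for the top of the profile. As to its place, the transition state comes at 49% of the stretch of the path in which the bonds change. Its height comes out of the calculation as a 10.6 kcal/mol barrier in electronic energy above the complex of the two partners at B3LYP-D3(BJ)/def2-SVP in the gas phase. On the same geometry, the second method returns a 13.3 kcal/mol barrier in electronic energy above the complex of the two partners at ωB97M-V/def2-TZVP//B3LYP-D3(BJ)/def2-SVP in the gas phase.

How is that place to be judged against the progress of the bonds? Here judged by how far the bond changes have come, the transition state is early. And as to the manner of the change, along the path the bonds change in one stage.

Each new bond has its own midpoint on the path. For the carbon pair, C9-C4 is half changed at 62% of the stretch of the path in which the bonds change. For the oxygen and its carbon, O3-C7 is half changed at 51% of that stretch.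

Now we cross to the product side and look at the same two contacts again, along with the energy. 77% into the stretch of the path in which the bonds change, the electronic energy at B3LYP-D3(BJ)/def2-SVP in the gas phase stands at 0.1 kcal/mol above the complex of the two partners; C9-C4 is 1.95 Å long (bond order 0.67), O3-C7 is 1.62 Å long (0.81).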